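The account begins at the reactant end of the path, before any bond has started to change, where two separate molecules are each still intact. The reaction as drawn is `C[c:1]1[n:2][n:8][cH:7][n:9][n:3]1.C1CC([CH:5]=[CH2:4])C1>>C[C@@:1]12[N:2]=[N:8][C@@H:7]([N:9]=[N:3]1)[C@H:5](C1CCC1)[CH2:4]2`. The step drawn here, read from left to right, is a Diels-Alder reaction of an azine with an alkene.

The azine is `C[c:1]1[n:2][n:8][cH:7][n:9][n:3]1`, a six-membered ring of four nitrogen atoms and two carbon atoms. Its two carbons, C1 and C7, stand opposite each other across the ring. Going round the ring, C1 is bonded to N2 and N3, N2 to N8, N3 to N9, and C7 closes the ring through N8 and N9. C1 carries a methyl group, and C7 carries a hydrogen atom. The alkene is `C1CC([CH:5]=[CH2:4])C1`, in which the methylene end C4 is double-bonded to C5. C5 carries one hydrogen atom and a cyclobutyl group, while C4 carries two hydrogen atoms and no other group.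

Two bonds form. C1-C4 joins the methyl-bearing carbon of the azine to the methylene end of the alkene, and C7-C5 joins the hydrogen-bearing carbon of the azine to the carbon that carries the cyclobutyl group. Each remaining change is a change of bond order. C4-C5 drops to a single bond. In the azine, C1-N2, C1-N3, N8-C7 and N9-C7 each drop to a single bond, and N2-N8 and N3-N9 each rise to a double bond.

The product is `C[C@@:1]12[N:2]=[N:8][C@@H:7]([N:9]=[N:3]1)[C@H:5](C1CCC1)[CH2:4]2`, a bicyclic adduct with C1 and C7 as its bridgeheads. Three bridges link these two atoms: one through N2 and N8, one through N3 and N9, and one through C4 and C5. All four nitrogen atoms of the azine are still present in this adduct. C1 now bears the methyl group, N2, N3 and C4, and C7 bears its hydrogen atom, N8, N9 and C5. The cyclobutyl group stands on C5, next to the bridgehead C7, and the methylene carbon C4 stands next to the methyl-bearing bridgehead C1.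

At B3LYP-D3(BJ)/def2-SVP in the gas phase: electronic energies, counted from the complex of the two partners; a bond's progress is the share made of its change in Wiberg bond order between the path's two ends. 14.4 kcal/mol up to the saddle point, -17.3 kcal/mol from end to end of the path. The saddle point in numbers: C1-C4 2.12 Å (bond order 0.39) and C7-C5 2.17 Å (bond order 0.35). At the saddle point the two forming bonds have come 39% of their way on the mean; its class, 210 steps computed alike, has a median of 42%, with eight of ten from 39% to 44%: this step lies at the lower edge of that span, within a point of its end. These steps split at their median reaction energy, -7.0 kcal/mol: the more downhill half has its saddle points at a median of 41%, the other half at 43%: in this class the bonds have come less far at the saddle points of the more downhill steps; this step is of the more downhill half. Three classes computed alike, in the order of their median reaction energies, each with that median and with the median of how far the bonds have come at its saddle points: a 1,3-dipolar cycloaddition of a nitrile ylide to an alkyne, 46 steps: -91.5 kcal/mol, 16%; a transfer of two hydrogens from an amine borane to a carbonyl group, 97 steps: -15.3 kcal/mol, 38%; this step's class, 210 steps: -7.0 kcal/mol, 42%. Eight of ten or more of the steps of this step's class keep within 3 points of its median; allow for as much on a next step of the class; less far the more downhill that next step is. At the more reliable ωB97M-V/def2-TZVP the median reaction energy for this step's class would be about -13 kcal/mol in place of -7.0 kcal/mol.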